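`Clc1cccc([SiH2:6][CH2:5][C:3]#[N:4])c1`

Si6 carries two hydrogens and a chlorophenyl ring, and its fourth bond goes to the methylene carbon C5. C5 is joined to C3, the carbon of the cyano group, and the nitrogen of that group is N4. The step as drawn is `Clc1cccc([SiH2:6][CH2:5][C:3]#[N:4])c1>>Clc1cccc([SiH2:6][N:4]=[C:3]=[CH2:5])c1`. Si6-N4 forms and Si6-C5 breaks. C5-C3 rises to a double bond. C3-N4, drawn triple on the left, is drawn double on the right.

As drawn, from left to right, this step is a 1,3 shift of silicon from carbon to nitrogen in alpha-silyl nitriles.

How high is the barrier of this step? And which number deserves that name: what kind of energy does it use, and where does the count start?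

Bare electronic energy is the place to begin. Energies are given in electronic energy at ωB97M-V/def2-TZVP//B3LYP-D3(BJ)/def2-SVP in the gas phase and a barrier is counted from the reactant at its lowest located minimum, unless something else is named. The step carries a 51.3 kcal/mol barrier above the reactant at its lowest located minimum, in electronic energy at ωB97M-V/def2-TZVP//B3LYP-D3(BJ)/def2-SVP in the gas phase.

What happens to that figure once zero-point energy enters? The step now carries a 50.0 kcal/mol barrier above the reactant at its lowest located minimum, in electronic energy with zero-point energy at ωB97M-V/def2-TZVP//B3LYP-D3(BJ)/def2-SVP in the gas phase. At B3LYP-D3(BJ)/def2-SVP in the gas phase, electronic energy with zero-point energy in place of electronic energy lowers the barrier, counted from the reactant at its lowest located minimum, by 1.3 kcal/mol.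

Where does enthalpy place the saddle point? The enthalpy of activation is the enthalpy difference between the transition state and the reactant: electronic energy with zero-point and thermal terms and the pressure-volume term. For this step the calculation has a 49.7 kcal/mol barrier above the reactant at its lowest located minimum, in enthalpy at ωB97M-V/def2-TZVP//B3LYP-D3(BJ)/def2-SVP in the gas phase. At B3LYP-D3(BJ)/def2-SVP in the gas phase, enthalpy in place of electronic energy lowers the barrier, counted from the reactant at its lowest located minimum, by 1.6 kcal/mol.

And free energy? Here the step carries a 50.7 kcal/mol barrier above the reactant at its lowest located minimum, in free energy (harmonic, 1 atm) at ωB97M-V/def2-TZVP//B3LYP-D3(BJ)/def2-SVP in the gas phase. At B3LYP-D3(BJ)/def2-SVP in the gas phase, free energy (harmonic, 1 atm) in place of electronic energy moves the barrier, counted from the reactant at its lowest located minimum, by 0.6 kcal/mol: the two values count as about the same.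

Does the treatment of the low modes move that value? The saddle point now stands at a 50.5 kcal/mol barrier above the reactant at its lowest located minimum, in free energy (low modes after Grimme, 1 atm) at ωB97M-V/def2-TZVP//B3LYP-D3(BJ)/def2-SVP in the gas phase. At B3LYP-D3(BJ)/def2-SVP in the gas phase, free energy (low modes after Grimme, 1 atm) in place of electronic energy moves the barrier, counted from the reactant at its lowest located minimum, by 0.8 kcal/mol: the two values count as about the same.

What remains is the standard state. The harmonic count then comes to a 50.7 kcal/mol barrier above the reactant at its lowest located minimum, in free energy (harmonic, 1 M) at ωB97M-V/def2-TZVP//B3LYP-D3(BJ)/def2-SVP in the gas phase. The count after Grimme comes to a 50.5 kcal/mol barrier above the reactant at its lowest located minimum, in free energy (low modes after Grimme, 1 M) at ωB97M-V/def2-TZVP//B3LYP-D3(BJ)/def2-SVP in the gas phase.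

From where is all this counted? Each value so far starts from the reactant at its lowest located minimum. The path has a starting point of its own, the minimum at its reactant end. Counted from there, the step has a 50.4 kcal/mol barrier above the minimum at the reactant end of the path, in electronic energy at ωB97M-V/def2-TZVP//B3LYP-D3(BJ)/def2-SVP in the gas phase.

Where does the step lead?

The step has a 9.2 kcal/mol reaction energy between the minima at the two ends of the path, in electronic energy at ωB97M-V/def2-TZVP//B3LYP-D3(BJ)/def2-SVP in the gas phase.

It also has a 7.7 kcal/mol reaction energy between the minima at the two ends of the path, in electronic energy at B3LYP-D3(BJ)/def2-SVP in the gas phase.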